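`CC(C)[n:3]1[n:4][c:7](-c2ccccc2)[o:2][c:6]1=O`

Start with the drawing. An isopropyl group sits on ring nitrogen N3, through its branching carbon, and a phenyl group sits on ring carbon C7; C6 carries an exocyclic carbonyl oxygen. N4 and O2 carry no group at all. The whole reaction as drawn, labels on the reacting atoms: `CC(C)[n:3]1[n:4][c:7](-c2ccccc2)[o:2][c:6]1=O>>CC(C)[N-:3][N+:4]#[C:7]c1ccccc1.O=[C:6]=[O:2]`. The reactant is one neutral molecule with a five-membered ring: N3 is joined to N4, N4 to C7, C7 to the ring oxygen O2, O2 to the carbonyl carbon C6, and C6 back to N3. Two ring bonds break in this step: C7-O2 is lost at the ring oxygen, and N3-C6 is lost at the carbonyl carbon. The ring opens up and two molecules come out of it. One is carbon dioxide: C6 leaves with O2 and the carbonyl oxygen, and C6-O2 rises to a double bond. The other is an open chain, neutral overall, in which N3 now bears a formal negative charge, N4 a formal positive charge, and C7-N4 is a triple bond.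

This reaction's class has a card (a summary in numbers, counted over reactions of one class), which rests on 33 reactions of our own computing; each is, as drawn, a loss of carbon dioxide from a 1,3,4-oxadiazol-2(3H)-one to a nitrile imine; these reactions all start from a 1,3,4-oxadiazol-2(3H)-one with a methyl, phenyl or pentafluorophenyl group at position 5 and a carbon-bound group on the nitrogen at position 3. The level is ωB97M-V/def2-TZVP//B3LYP-D3(BJ)/def2-SVP in the gas phase, the energies are electronic, and a barrier counts from the minimum at the reactant end of the path. 59.2 kcal/mol is the card's median barrier, and 57.3 kcal/mol to 60.1 kcal/mol holds eight of ten of its barriers. How far the median of the others carries as an estimate, the members show: left out in turn and given it, they are missed by 0.9 kcal/mol on the mean; for 88% of them it lies within two kcal/mol. Without this reaction in the count the card's median, its estimate, is 59.1 kcal/mol. This reaction's calculated barrier is 60.0 kcal/mol. This reaction's barrier falls at the upper edge of the span of eight of ten of the card's barriers, within 0.1 kcal/mol of that end. By 0.9 kcal/mol the estimate is too low: a miss about as large as the card's mean error, 0.9 kcal/mol. At the saddle point, C7-O2 spans 2.27 Å to 2.46 Å over the card's middle eight tenths, is estimated at 2.30 Å and calculated at 2.49 Å; N3-C6 spans 1.66 Å to 1.78 Å over the card's middle eight tenths, is estimated at 1.76 Å and calculated at 1.66 Å.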